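Let us put the step on the board: `CC(=O)c1cc[c:5]([O:9]/[C:2](C)=[N:6]/C)cc1>>CC(=O)c1cc[c:5]([N:6](C)[C:2](C)=[O:9])cc1`. We start with what sits on the reacting atoms. C5 is a ring carbon and carries O9, and O9 is joined to C2. C2 bears a methyl group and a double bond to N6, and N6 bears a methyl group of its own. Para to C5, the ring carries an acetyl group. Comparing the two sides of the drawing, we see C5-N6 form and C5-O9 break. O9-C2 rises to a double bond, and C2-N6 drops to a single bond. The step drawn here, read from left to right, is a Chapman rearrangement.

From these structures one would expect N6 to attack C5 while O9 is displaced, through an arrangement of C5, O9, C2 and N6. The forecaster reasoned that the para acetyl group would take up the negative charge building in the ring and pull the barrier down. It expected the nitrogen lone pair to meet C5 at a poor angle, and that angle should weigh against the help of the acetyl group. The forecaster reasoned that C5-N6 should develop while C5-O9 stayed nearly intact, because the ring could accept the incoming nitrogen before the oxygen leaves. The forecaster concluded that the path would run in two stages through a single transition state. It expected that transition state to sit at the middle of the overall change.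

Let us now walk the path from the reactant end. What follows is electronic energy at B3LYP-D3(BJ)/def2-SVP in the gas phase wherever nothing else is named, with each barrier counted from the minimum at the reactant end of the path. By bond order is meant the Wiberg bond order in the IAO basis, by charge the IAO charge.

Where does the transition state lie? The transition state comes at 41% of the stretch of the path in which the bonds change. The blind forecast that the transition state would be central holds: judged by how far the bond changes have come, the transition state is central.

At the saddle point the bonds to watch are C5-N6 and C5-O9: 41% into the stretch of the path in which the bonds change, the electronic energy at B3LYP-D3(BJ)/def2-SVP in the gas phase stands at 37.1 kcal/mol above the minimum at the reactant end of the path; C5-N6 is 1.78 Å long (bond order 0.55), C5-O9 is 1.64 Å long (0.63). How high is the climb? The calculation gives a barrier in electronic energy above the minimum at the reactant end of the path at B3LYP-D3(BJ)/def2-SVP in the gas phase that comes to 37.1 kcal/mol. Beside it stands a barrier in electronic energy above the minimum at the reactant end of the path at ωB97M-V/def2-TZVP//B3LYP-D3(BJ)/def2-SVP in the gas phase that comes to 37.1 kcal/mol. The blind forecast of 36.0 kcal/mol for the barrier in electronic energy above the minimum at the reactant end of the path at B3LYP-D3(BJ)/def2-SVP in the gas phase lies 1.1 kcal/mol under the calculated value and counts as a hit.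

As for the sequence of the two bonds at C5, the blind forecast that C5-N6 would change before C5-O9 along the path has the numbers leaning in its favour: they put C5-N6 ahead at the saddle point, though not by enough on every measure for a firm call. And how many stages does the path have? The forecast that the path would run in two stages does not hold: the path has a single stage.

On the other side of the saddle we return to C5-N6 and C5-O9: 98% into the stretch of the path in which the bonds change, the electronic energy at B3LYP-D3(BJ)/def2-SVP in the gas phase stands at 6.5 kcal/mol below the minimum at the reactant end of the path; C5-N6 is 1.44 Å long (bond order 0.97), C5-O9 is 2.37 Å long (0.02). At 98% of that stretch the path is not yet at its end: the energy there lies 12.5 kcal/mol above the minimum at the product end of the path. We find a reaction energy in electronic energy between the minima at the two ends of the path at B3LYP-D3(BJ)/def2-SVP in the gas phase that comes to -19.0 kcal/mol.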